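The nitrone `[CH2:7]=[N+:6]([O-:8])C1CC1` carries a cyclopropyl ring on N6. The same nitrogen holds the methylene end C7 and the oxygen O8; N6 bears the formal plus charge and O8 the formal minus charge. In the alkyne `C[C:3]#[C:1]COC(C)=O`, C3 bears a methyl group and C1 bears a methylene group with an acetate ester on it.

The step as drawn is `C1CC1[N+:6](=[CH2:7])[O-:8].CC(=O)OC[C:1]#[C:3]C>>CC(=O)OC[C:1]1=[C:3](C)[O:8][N:6](C2CC2)[CH2:7]1`. C7-C1 and O8-C3 are the two new bonds, and C7-N6 drops to a single bond. C7 is joined to C1 and O8 to C3, so a ring of five atoms closes, with C1-C3 drawn double in it.

The step drawn here, read from left to right, is a 1,3-dipolar cycloaddition of a nitrone to an alkyne.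

How high is the barrier of this step, and how many numbers can claim that name for one and the same saddle point? A convention comes in here: the level is ωB97M-V/def2-TZVP//B3LYP-D3(BJ)/def2-SVP in the gas phase, the energies are given in electronic energy and a barrier is counted from the separated molecules, unless something else is named. On that footing the calculation finds a barrier of 12.2 kcal/mol at ωB97M-V/def2-TZVP//B3LYP-D3(BJ)/def2-SVP in the gas phase, in electronic energy, above the separated molecules.

What becomes of this figure once the molecules vibrate? The next kind of energy gives a barrier of 13.7 kcal/mol at ωB97M-V/def2-TZVP//B3LYP-D3(BJ)/def2-SVP in the gas phase, in electronic energy with zero-point energy, above the separated molecules. Then comes enthalpy, with a barrier of 13.1 kcal/mol at ωB97M-V/def2-TZVP//B3LYP-D3(BJ)/def2-SVP in the gas phase, in enthalpy, above the separated molecules.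

What does the free energy change? The free energy of activation is the difference in Gibbs free energy between the saddle point and the starting state at a given temperature and standard state, the quantity that enters the rate constant. Computed in this way, the step has a barrier of 27.3 kcal/mol at ωB97M-V/def2-TZVP//B3LYP-D3(BJ)/def2-SVP in the gas phase, in free energy (harmonic, 1 atm), above the separated molecules.

Does the treatment of the low modes matter? Their separate treatment brings a barrier of 27.8 kcal/mol at ωB97M-V/def2-TZVP//B3LYP-D3(BJ)/def2-SVP in the gas phase, in free energy (low modes after Grimme, 1 atm), above the separated molecules.

And the standard state? With the other standard state, the harmonic treatment stands at a barrier of 25.4 kcal/mol at ωB97M-V/def2-TZVP//B3LYP-D3(BJ)/def2-SVP in the gas phase, in free energy (harmonic, 1 M), above the separated molecules. The low-mode treatment stands at a barrier of 25.9 kcal/mol at ωB97M-V/def2-TZVP//B3LYP-D3(BJ)/def2-SVP in the gas phase, in free energy (low modes after Grimme, 1 M), above the separated molecules.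

From where is all this counted? So far the zero has been the separated molecules. The complex of the two partners offers a second zero, and the climb from it comes out as a barrier of 20.9 kcal/mol at ωB97M-V/def2-TZVP//B3LYP-D3(BJ)/def2-SVP in the gas phase, in electronic energy, above the complex of the two partners. In free energy the same climb stands at a barrier of 23.4 kcal/mol at ωB97M-V/def2-TZVP//B3LYP-D3(BJ)/def2-SVP in the gas phase, in free energy (harmonic, 1 M), above the complex of the two partners.

How far apart do the two zeros lie? Counted from the complex of the two partners the barrier in electronic energy at B3LYP-D3(BJ)/def2-SVP in the gas phase is 12.1 kcal/mol higher than counted from the separated molecules. One caution: in a basis of this size each partner borrows the other's basis functions once the two are close, which lowers the complex and the transition state by a few kcal/mol against the separated molecules (basis-set superposition).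

Where does the step lead? The path ends with a reaction energy of -42.5 kcal/mol at ωB97M-V/def2-TZVP//B3LYP-D3(BJ)/def2-SVP in the gas phase, in electronic energy, between the minima at the two ends of the path. The geometry method shows a reaction energy of -38.1 kcal/mol at B3LYP-D3(BJ)/def2-SVP in the gas phase, in electronic energy, between the minima at the two ends of the path.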